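Given the step `Cc1ccccc1-n1nc(C)c2c1NC(=O)[C@H](C)S[C@@H]2c1ccc(-[c:4]2cco[cH:8]2)cc1.[CH3:7]>>Cc1ccccc1-n1nc(C)c2c1NC(=O)[C@H](C)S[C@@H]2c1ccc([C:4]2C=CO[C@H:8]2[CH3:7])cc1`, how close does C7 stand to C8 at the transition state, and what is the barrier?

The step is an addition of a small carbon radical to a carbon of a five-membered aromatic ring.

The labels show which atoms take part. C7 is the carbon of the methyl radical. C8 is a carbon of the five-membered ring of the substrate, a ring that holds one oxygen; C8 is bonded to that oxygen, to C4 and to one hydrogen. C4 carries the benzene ring that links the five-membered ring to the rest of the substrate.

One new bond forms, C8-C7, and no bond breaks. C4-C8 turns into a single bond. In the product C8 bears the methyl group, its hydrogen and the ring oxygen, C4 is drawn as a carbon radical, and the double bond of the ring lies between the two remaining ring carbons.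

Two questions remain about the geometry. How far apart are C8 and C7 in the transition state? How much has C4-C8 stretched there?

The calculation places C8-C7 at 2.29 Å in the transition state, to be read beside C8-C7 at 1.52 Å at the product end of the path. For the ring bond the values are C4-C8 at 1.36 Å in the path's first minimum, C4-C8 at 1.39 Å at the saddle and C4-C8 at 1.51 Å at the path's end.

How high, then, is the barrier? As for the energies, gas-phase electronic energy is meant, measured from the separated molecules. Both energies and geometries were taken from a neural network potential, OrbMol v2. The step has a barrier that comes to 4.8 kcal/mol. It closes with a -35.2 kcal/mol reaction energy between the separated, relaxed molecules of the two sides. The barrier is that of one starting conformer. The potential aims to copy ωB97M-V in def2-TZVPD. To match DFT on steps of this kind, the energy of the separated reactants was raised by four tenths of a kcal/mol.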